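In the step `[H]/N=[CH:6]\[N:2](N)[C@@H:1](N)[CH:9]=C>>N/[N:2]=[CH:1]\N.[H]/N=[CH:6]\[CH:9]=C`, C6-C9 has to be made and C1-C9 and N2-C6 have to be broken; what do the structures of this step show, and what barrier does it carry?

The class of this step gathers steps that start from one molecule, drawn from two public data sets and recomputed alike, in each of which, as here, a carbon-carbon bond forms, a carbon-carbon bond breaks, a carbon-nitrogen bond breaks and a carbon-nitrogen single bond becomes a double bond. The class takes in which changing bonds share an atom and leaves out all else in a structure; in size the members go up to 10 non-hydrogen atoms.

The reactant `[H]/N=[CH:6]\[N:2](N)[C@@H:1](N)[CH:9]=C` is a single open chain with N2 at its centre. N2 is a tertiary nitrogen: it bears an amino group, the imine carbon C6 and the stereocentre C1. C6 carries one hydrogen and a double bond to an imine nitrogen with its own hydrogen. C1 carries one hydrogen, a second amino group, N2 and the vinyl carbon C9, which is joined by a double bond to a terminal methylene carbon. C9 is the atom shared by the bond that is made and one bond that is broken, and C6 is shared by the bond that is made and the other bond that is broken. C1-N2 rises to a double bond. At the saddle point the reacting atoms C1, N2, C6 and C9 form a ring of four atoms. One molecule becomes two: in `N/[CH:1]=[N:2]\N` the new double bond joins C1 to N2, and in `[H]/N=[CH:6]\[CH:9]=C` the new bond joins C6 to the vinyl carbon C9.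

Electronic energies in the gas phase, barriers from the minimum at the reactant end of the path; both levels on geometries from B3LYP-D3(BJ)/def2-SVP. 79.0 kcal/mol at B3LYP/def2-SVP, 79.6 kcal/mol at B3LYP-D3(BJ)/def2-SVP: this step's barrier moves by +0.6 kcal/mol between the two. That move has a median of -0.6 kcal/mol in its class (162 steps computed alike) and runs from -1.7 kcal/mol to +0.2 kcal/mol in eight of ten: this step lies over the upper end of that span. Here the allowance outweighs the class's median move, -0.6 kcal/mol; take the barrier at B3LYP/def2-SVP of a next step computed alike and add the median of its class; the barrier at B3LYP-D3(BJ)/def2-SVP should lie within 1.1 kcal/mol of that: the sum lay that near in eight of ten or more of the steps counted. With nothing added this step's barriers at B3LYP/def2-SVP and at B3LYP-D3(BJ)/def2-SVP lie 0.6 kcal/mol apart; adding the median gives 78.4 kcal/mol and leaves 1.2 kcal/mol: outside the allowance; for this one step adding the median widens the miss. The 162 steps counted include this step.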